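Fluoro member: `C[C@H:2]1[CH:6]=[C:9](F)[CH2:3][S:8]1(=O)=O>>C/[CH:2]=[CH:6]\[C:9](F)=[CH2:3].O=[S:8]=O`. 4-chlorophenyl member: `C[C@H:2]1[CH:6]=[C:9](c2ccc(Cl)cc2)[CH2:3][S:8]1(=O)=O>>C/[CH:2]=[CH:6]\[C:9](c1ccc(Cl)cc1)=[CH2:3].O=[S:8]=O`. The two reactions drawn here belong to one class: read from left to right, each is a cheletropic loss of sulfur dioxide from a 3-sulfolene to a diene.

The fluoro member and the 4-chlorophenyl member share the same ring and the same reacting atoms. Each starting molecule is a five-membered ring of four carbons and one sulfur, and that sulfur carries two oxygens as a sulfone. Going round the ring from S8, we meet C2, a stereocentre bearing a methyl group and one hydrogen; then C6, which bears one hydrogen; then C9, joined to C6 by the ring's double bond; then C3, a methylene carbon joined back to S8.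

Two bonds break, C2-S8 and C3-S8, and S8 leaves with its two oxygens. The four-carbon chain stays whole: C2-C6 rises to a double bond, C9-C3 rises to a double bond, and C6-C9 drops to a single bond.

The one group that differs stands on C9. In the fluoro member it is a single fluorine atom bonded straight to C9. In the 4-chlorophenyl member it is a benzene ring attached to C9 through one ring carbon, with chlorine on the carbon opposite. C9 holds no bond to S8; it is the direct neighbour of C3, which loses its bond to sulfur.

The products are sulfur dioxide, the same in both, and an open-chain diene. In that diene C3 is a terminal methylene, C9 carries the fluorine or the 4-chlorophenyl group, and the C2-C6 double bond is drawn cis, with the methyl group and C9 on the same side.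

Every barrier below is computed at B3LYP-D3(BJ)/def2-SVP in the gas phase; both kinds of energy rest on the geometries computed at B3LYP-D3(BJ)/def2-SVP, and the harmonic frequencies are computed there too; a barrier means, for both members, the height above the reactant at its lowest located minimum; a gap is called only where it is larger than 1.0 kcal/mol; the free energies are for 298.15 K, each molecule taken as an ideal gas at 1 atm. The fluoro member's barrier stands at 21.6 kcal/mol and the 4-chlorophenyl member's at 23.8 kcal/mol in electronic energy; the fluoro member's is the lower by 2.2 kcal/mol. The barriers in free energy are 18.7 kcal/mol for the fluoro member and 21.2 kcal/mol for the 4-chlorophenyl member; between the two lies a gap of 2.5 kcal/mol, the fluoro member being the lower. The fluoro member's barrier moves by -2.9 kcal/mol from electronic energy to free energy, the 4-chlorophenyl member's by -2.6 kcal/mol; the gap, the 4-chlorophenyl member's barrier less the fluoro member's, goes from +2.2 kcal/mol to +2.5 kcal/mol: a move of 0.3 kcal/mol. For the 397 pairs counted in this class, which 293 reactions make up, a single barrier moves by a median of 2.5 kcal/mol, the gap of a pair by a median of 0.4 kcal/mol, signs left aside; eight of ten gaps keep within 1.2 kcal/mol; the order that is called in electronic energy, in 225 pairs, stands in free energy in 179, is turned round in none and is too close to call in 46; the count holds this pair too. Turning to a further pair of the class, the gap in free energy is usually found within 1.2 kcal/mol of the gap in electronic energy; the barriers themselves move at least twice as far: 2.5 kcal/mol in the median against 0.4 kcal/mol; none of these numbers says how accurate the harmonic treatment is. This pair's gap moves by 0.3 kcal/mol, within the 1.2 kcal/mol that eight of ten keep; and the order stands: the lower barrier is the fluoro member's in electronic energy and in free energy.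

How often such an estimate holds was counted on some computed cases of the class; for further cases it may hold less often.

Outside that comparison, on the same geometries, the more reliable ωB97M-V/def2-TZVP gives electronic barriers of 36.2 kcal/mol for the fluoro member and 38.3 kcal/mol for the 4-chlorophenyl member.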